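`F[C:5](=[CH2:1])[CH:7]=[O:3].CCO[CH:2]=[CH2:9]`

Notes to self on this one. Start from the ring: six atoms, C1, C5, C7, O3, C2 and C9, make up the ring of reacting atoms at the saddle point, and every bond that changes lies on it. The step as drawn: `F[C:5](=[CH2:1])[CH:7]=[O:3].CCO[CH:2]=[CH2:9]>>CCO[C@H:2]1[O:3][CH:7]=[C:5](F)[CH2:1][CH2:9]1`.

The left-hand partner is `[CH2:1]=[C:5](F)[CH:7]=[O:3]`, a three-carbon aldehyde with a fluorine on the carbon next to the carbonyl group. Reading along its chain, C1 is a methylene end, double-bonded to C5. C5 carries the fluorine and is singly bonded to C7. C7 is the aldehyde carbon, with its one hydrogen, and is double-bonded to O3. So C1, C5, C7 and O3 form a chain of two double bonds joined by a single bond. The other partner is `[CH2:9]=[CH:2]OCC`, ethyl vinyl ether. Its C9 is a methylene end, and its C2 carries one hydrogen and the ethoxy group. On the right stands `CCO[C@@H]1CCC(F)=CO1`, a single six-membered ring with one oxygen in it.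

As drawn, from left to right, this step is a hetero-Diels-Alder reaction of a heterodiene with an alkene.

Now the bookkeeping around the ring. Two bonds form, and each links one partner to the other. C1-C9 is a new bond between the two methylene ends. O3-C2 is a new bond from the carbonyl oxygen to the carbon bearing the ethoxy group. C5-C7 rises to a double bond. C1-C5 drops to a single bond. C7-O3 drops to a single bond. C9-C2 drops to a single bond.

What the reacting atoms bear: fluorine on C5 and the ethoxy group on C2 are the only groups here. C1 and C9 carry two hydrogens each, C7 carries one hydrogen, and O3 carries nothing beyond its ring bonds. In the drawn product, C2 has two oxygens on it, O3 and the ethoxy oxygen, along with C9 and a hydrogen. That makes it an acetal carbon and the one stereocentre drawn. The fluorine now sits on the double bond C5-C7, and C1 and C9 are neighbouring methylene groups. The saddle point on this path is the exo one.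

At B3LYP-D3(BJ)/def2-SVP in the gas phase: electronic energies, counted from the complex of the two partners; a bond's progress is the share made of its change in Wiberg bond order between the path's two ends. 17.0 kcal/mol is the barrier, -28.7 kcal/mol the reaction energy. The saddle point in numbers: C1-C9 1.99 Å (bond order 0.51) and O3-C2 2.42 Å (bond order 0.17). At the saddle point the two forming bonds have come 35% of their way on the mean; its class, 165 steps computed alike, has a median of 35%, with eight of ten from 28% to 42%: this step lies inside that span. These steps split at their median reaction energy, -29.0 kcal/mol: the more downhill half has its saddle points at a median of 30%, the other half at 39%: in this class the bonds have come less far at the saddle points of the more downhill steps; this step is of the less downhill half. Its class beside two others computed alike, in the order of their median reaction energies; each gives that median and the median of how far the bonds have come at the saddle points: 196 steps of the kind a retro-Diels-Alder loss of dinitrogen from the bicyclic adduct of an azine and an alkene: -35.2 kcal/mol, 39%; this step's own class, 165 steps: -29.0 kcal/mol, 35%; 45 steps of the kind a loss of dihydrogen from a cyclohexa-1,4-diene to an arene: -3.4 kcal/mol, 47%. In 63 of every 100 steps of this step's class the bond that stands in C1-C9's place is further along at the saddle point than the one in O3-C2's, in 0 the other way round; in 37 the two are level or no call can be made; in this step C1-C9 is the further along. On a next step of this step's class allow for 7 points to either side of the class's median: eight of ten or more of its steps lie within that; less far the more downhill that next step is.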